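A methylene carbon next to nitrogen stands on one side of the drawing, and a bromophenyl group on an alkyne carbon stands on the other: `[CH:8]#[N+:6][CH2-:4].Brc1ccc([C:9]#[CH:1])cc1>>Brc1ccc([C:9]2=[CH:1][CH:8]=[N:6][CH2:4]2)cc1`. As drawn, from left to right, this step is a 1,3-dipolar cycloaddition of a nitrile ylide to an alkyne. The ylide is a chain of three atoms with only hydrogens as substituents. C8 carries one hydrogen, N6 in the middle carries the formal positive charge, and C4 is a methylene end with the formal negative charge. The alkyne is terminal: C1 carries a hydrogen, and C9 carries a phenyl ring with bromine para to the alkyne. That aryl ring is the one substituent on any of the reacting carbons apart from hydrogen. Two bonds form. C8-C1 is a new bond between the two carbons that bear one hydrogen each, and C4-C9 is a new bond between the methylene end and the aryl-bearing carbon. C1-C9 is drawn triple in the alkyne and double in the product. The triple bond from carbon to nitrogen in the ylide is drawn double in the product, which makes C8 an imine carbon. The product carries no formal charges, and its five-membered ring holds C9, C1, C8, N6 and C4, with nitrogen as the one heteroatom. One level serves throughout, B3LYP-D3(BJ)/def2-SVP, and the energies are electronic; no structure was relaxed in a solvent model: each such model acts on the gas-phase geometries as they are; the zero of every barrier is the separated molecules. In the gas phase this step's barrier is 5.6 kcal/mol; in a conductor-like polarizable continuum model of toluene it is 6.7 kcal/mol: a change of +1.1 kcal/mol. Looking at all 305 counted steps of this class, the barrier shifts by a median of +1.0 kcal/mol, in eight of ten steps by +0.6 kcal/mol to +1.4 kcal/mol; this step belongs to those counted and lies within that span. With a further step of the class in view, the estimate of the barrier in the conductor-like model of toluene is the value in the gas phase plus 1.0 kcal/mol, in most cases within 0.4 kcal/mol, the span's greatest distance from the median; that margin is on the change of medium alone. With this step's own numbers the rule reads 5.6 kcal/mol plus 1.0 kcal/mol, or 6.6 kcal/mol; computed in the conductor-like model of toluene, the barrier is 6.7 kcal/mol; the two lie 0.1 kcal/mol apart, inside the margin; without the 1.0 kcal/mol of the rule the gap is 1.1 kcal/mol.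

How often such an estimate holds was counted on some computed cases of the class; for further cases it may hold less often.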